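`CC(C)(C)n1cc(C#N)c2cc([CH:6]=[O:5])cnc21.[RuH2:4]<-1<-2(<-[C-]#[O+])<-[NH:3](CC[P]1(C(C)C)C(C)C)CC[P]2(C(C)C)C(C)C`

The organic partner is an azaindole aldehyde, with the formyl group C6-O5 bound to the six-membered ring, a cyano group on the five-membered ring and a tert-butyl group on the nitrogen of that same ring. Its partner is a ruthenium dihydride, and a sound answer reads the metal centre from the drawing of the step.

`CC(C)(C)n1cc(C#N)c2cc([CH:6]=[O:5])cnc21.[RuH2:4]<-1<-2(<-[C-]#[O+])<-[NH:3](CC[P]1(C(C)C)C(C)C)CC[P]2(C(C)C)C(C)C>>CC(C)(C)n1cc(C#N)c2cc([CH2:6][O-:5])cnc21.[RuH+:4]<-1<-2(<-[C-]#[O+])<-[P](CC[NH:3]2CC[P]1(C(C)C)C(C)C)(C(C)C)C(C)C`

As drawn, the step is a hydride transfer from ruthenium to a carbonyl carbon, which gives an ion pair. In the starting complex Ru4 holds carbon monoxide and an amine pincer with two diisopropylphosphino arms. A second, unnamed hydride sits on Ru4 alongside H4, and N3 carries H3. Both geometries and energies were taken from OrbMol v2, which is a neural network potential. At the start the two drawn molecules lie together as a single complex. As drawn, C6-H4 forms while Ru4-H4 breaks.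

The forecaster saw the drawing, the kind of step, the method and a note on the starting form, but no number. The forecaster judged that H4 sat opposite the other hydride and that this strong mutual weakening, joined by the two electron-rich phosphine arms, left Ru4-H4 long and very hydridic, with carbon monoxide only tempering the effect. It reasoned that the ring nitrogen and the remote cyano group made C6 more electrophilic and helped spread the growing negative charge, while the nitrogen bearing the tert-butyl group donated slightly. It expected H3 to hydrogen-bond to O5 in the starting complex and increasingly as O5 became an alkoxide, and it took this contact as the main stabiliser of a charge separation otherwise costly in the gas phase. As the starting minimum probably held that contact already, it judged that some of the attraction had to be reorganised before H4 could reach C6. The forecaster therefore expected a modest barrier, still small though unaided by any surroundings. It placed the ion pair near or somewhat above the start, and it reasoned that the top lay central to slightly late, with H4 well detached from the metal and C6-H4 still long.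

The calculation answers each of these points in turn, and the energies come first. OrbMol v2 approximates ωB97M-V/def2-TZVPD, and a small network trained at this level on like steps corrected the electronic energies. Zero-point energy is missing from the electronic energies, and a hydrogen moves in this step. The measure is gas-phase electronic energy, from the first minimum. The step climbs a 3.8 kcal/mol barrier. The start is one located arrangement of the partners, in one conformer, which need not be the lowest. On the barrier the forecaster said 8.0 kcal/mol, which is 4.2 kcal/mol too high. End minus start comes to 0.7 kcal/mol, and the two count as level.

The geometry follows, starting with the hydrogen in transit. C6-H4 is 1.63 Å at the top, and The forecast of 1.62 Å for C6-H4 at the saddle point came out 0.01 Å too short. At the top Ru4-H4 is 1.76 Å, and for Ru4-H4 at the saddle point the forecast stood at 1.79 Å, 0.03 Å too long. The amine side has its own contacts to report. At the top O5···H3 comes to 1.86 Å, and N3-H3 is 1.03 Å at the top. The carbonyl and the link from metal to amine come next. At the top O5-C6 comes to 1.24 Å, and at the top Ru4-N3 stands at 2.18 Å. The angles at H4 and H3 finish the description. The angle Ru4-H4-C6 is 144° at the top, and the angle N3-H3-O5 is 153° at the top.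

The end point needs its own remarks. H3 stays on N3, and at the end it holds O5 in an ion pair, and its own move was not followed. At the end H4 still bridges to Ru4, although the drawing gives no bond. No bond lengths are given for the start and the end, as too few were checked.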